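On the board we have `COC[N:3]=[N+:1]=[N-:6].COCC[C:4]#[CH:7]>>COCC[c:4]1[n:6][n:1][n:3](COC)[cH:7]1`. We start at the azide. N3 carries a methoxymethyl group, N1 is the middle nitrogen with its formal positive charge, and N6 is the terminal nitrogen with its formal negative charge and no substituent. On the alkyne, C7 carries only a hydrogen, and C4 carries a two-carbon chain that ends in a methoxy group.

Reading across to the product, we see that N3-C7 forms and N6-C4 forms, and a five-membered ring closes through N3, N1, N6, C4 and C7. The methoxymethyl group now stands on a ring nitrogen beside C7, and the side chain stands on C4, beside N6.

As drawn, from left to right, this step is a 1,3-dipolar cycloaddition of an azide to an alkyne.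

The saddle point and the minima on both sides were optimised at B3LYP-D3(BJ)/def2-SVP in the gas phase. Every other level we use here is a single point on those geometries. Three questions are open. How high is the barrier at the geometry's own level? What do the other levels give for this one saddle point? And how far does each of them stand from the geometry's own number?

What follows is electronic energy at B3LYP-D3(BJ)/def2-SVP in the gas phase, with each barrier counted from the separated molecules, wherever nothing else is named. For the geometry's own level, the calculation gives a 15.0 kcal/mol barrier at B3LYP-D3(BJ)/def2-SVP in the gas phase, in electronic energy, above the separated molecules. We keep those structures and take the other levels in turn, beginning with the one whose name stands nearest to the geometry's own. It brings a 21.1 kcal/mol barrier at B3LYP/def2-SVP//B3LYP-D3(BJ)/def2-SVP in the gas phase, in electronic energy, above the separated molecules. The remaining level, with another functional and another basis set, brings an 18.5 kcal/mol barrier at M06-2X/6-31G(d)//B3LYP-D3(BJ)/def2-SVP in the gas phase, in electronic energy, above the separated molecules.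

Now the two sides of the step. Starting again from the geometry's own level, we find a reaction energy of -76.0 kcal/mol at B3LYP-D3(BJ)/def2-SVP in the gas phase, in electronic energy, between the separate, relaxed molecules of the two sides. Taking the levels in the same order, we have a reaction energy of -70.0 kcal/mol at B3LYP/def2-SVP//B3LYP-D3(BJ)/def2-SVP in the gas phase, in electronic energy, between the separate, relaxed molecules of the two sides. Then comes a reaction energy of -80.7 kcal/mol at M06-2X/6-31G(d)//B3LYP-D3(BJ)/def2-SVP in the gas phase, in electronic energy, between the separate, relaxed molecules of the two sides.

Back to the barrier, and to our third question, level by level. From B3LYP-D3(BJ)/def2-SVP to B3LYP/def2-SVP//B3LYP-D3(BJ)/def2-SVP the barrier, counted from the separated molecules, rises by 6.1 kcal/mol; both barriers are in electronic energy in the gas phase. For the remaining level, from B3LYP-D3(BJ)/def2-SVP to M06-2X/6-31G(d)//B3LYP-D3(BJ)/def2-SVP the barrier, counted from the separated molecules, rises by 3.5 kcal/mol; both barriers are in electronic energy in the gas phase. Outside that comparison, ωB97M-V/def2-TZVP, which benchmarks usually find more accurate, gives this step a barrier of 20.8 kcal/mol and a reaction energy of -75.2 kcal/mol on the same geometries.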